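As drawn, the reaction `COC(=O)C[C:7]1=[N:1][C@H:3](C)[CH2:2]1>>COC(=O)C[C:7](/[N:1]=[CH:3]/C)=[CH2:2]` puts two substituents on the ring of the reactant: a side chain on C7 and a methyl group on C3. The side chain is a methylene group carrying a methyl ester, and the ester carbon is attached to that methylene, one atom removed from C7. The ester group therefore stands near the reacting atoms and is not one of them. C3 also bears one hydrogen and is drawn as a stereocentre. C2 is a ring methylene with two hydrogens, and N1 carries no substituent. The reactant is a four-membered ring of three carbons and one nitrogen, with a carbon-nitrogen double bond inside the ring. The product is an open chain with two double bonds and no ring.

As drawn, from left to right, this step is a four-electron ring opening of a 1-azetine.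

In the ring, C7 is joined to N1 and C2, and C3 is joined to N1 and C2. The bond that breaks is C2-C3, the ring bond opposite C7-N1. With C2-C3 gone, the ring is open, and the four atoms form a chain that runs from C2 through C7 and N1 to C3. C7-N1 drops to a single bond. C2-C7 rises to a double bond, which makes C2 a terminal methylene group. N1-C3 rises to a double bond as well, and C7 and the methyl group on C3 are drawn trans across it. Each of these three bonds links atoms already bonded in the reactant, so no pair of atoms becomes newly connected. No hydrogen moves: C3 keeps its one hydrogen and C2 keeps its two. The side chain stays on C7, and the methyl group stays on C3. C3 is no stereocentre in the product, where it carries the hydrogen, the methyl group and the double bond to N1.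

Energies are electronic, at B3LYP-D3(BJ)/def2-SVP in the gas phase, counted from the minimum at the reactant end of the path; how far a bond has come means the share made of its change in Wiberg bond order between the path's two ends. The barrier comes to 33.0 kcal/mol, the reaction energy to -6.7 kcal/mol. The saddle point in numbers: C2-C3 2.11 Å (bond order 0.57).

At the saddle point the breaking bond has come 44% of its way; its class, 284 steps computed alike, has a median of 46%, with eight of ten from 44% to 50%: this step lies at the lower edge of that span, within a point of its end. Up to a reaction energy of -6.2 kcal/mol, their median, these steps make up the more downhill half, with saddle points at a median of 45%; the other half at 47%: in this class the bonds have come less far at the saddle points of the more downhill steps; this step is of the more downhill half. Taken class by class, 87 classes computed alike: the classes' saddle points lie at a median of 27% in the third with the most downhill median reaction energies (-107.9 kcal/mol to -31.5 kcal/mol), 39% in the middle third, 51% in the third at the uphill end (-9.5 kcal/mol to +39.7 kcal/mol); this step's class, at -6.2 kcal/mol, belongs to the last third; for related steps textbooks know this direction, the more downhill the earlier the saddle point, as the Hammond postulate. A next step of this step's class has 4 points to allow for around the class's median: eight of ten or more of its steps keep within that; less far the more downhill that next step is.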